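Read as drawn, the nitrile oxide `CC(C)[C:6]#[N+:4][O-:7]` carries an isopropyl group on C6, and its oxygen O7 ends the chain through N4. In the chloro member it meets `[CH:1]#[C:2]Cl`, and in the methoxy member it meets `[CH:1]#[C:2]OC`. C1 bears hydrogen in both alkynes, while C2 bears the chlorine or the methoxy oxygen. The chloro reaction is drawn as `CC(C)[C:6]#[N+:4][O-:7].Cl[C:2]#[CH:1]>>CC(C)[c:6]1[n:4][o:7][c:2](Cl)[cH:1]1`, and the methoxy reaction as `CC(C)[C:6]#[N+:4][O-:7].CO[C:2]#[CH:1]>>CO[c:2]1[o:7][n:4][c:6](C(C)C)[cH:1]1`. Two bonds form, C6-C1 and O7-C2, and a five-membered ring closes. The varied group sits directly on C2, an atom that gains a bond.

From these structures the forecaster reasoned that the alkyne would act as the electron-rich partner, donating from its pi orbital into the empty orbital of the dipole. A methoxy oxygen should raise that pi orbital and push density onto C1, the atom that must bond to C6. It should also stabilise positive charge building at C2. The forecaster argued that chlorine would donate much more weakly and pull the orbital down by inductive withdrawal. The forecaster expected the methoxy member to have the lower barrier, by a moderate margin.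

Here the level is ωB97M-V/def2-TZVP//B3LYP-D3(BJ)/def2-SVP in the gas phase, energies are told in electronic energy and a barrier is measured from the separated molecules, save where something else is named. The blind forecast that the methoxy member would have the lower barrier holds: the barrier in electronic energy above the separated molecules at ωB97M-V/def2-TZVP//B3LYP-D3(BJ)/def2-SVP in the gas phase for the methoxy member, 13.2 kcal/mol, is lower than that for the chloro member, 15.3 kcal/mol. As for the size of the gap, the blind forecast of 2.5 kcal/mol for the gap by which the methoxy member would lie below the other, both barriers taken in electronic energy above the separated molecules at ωB97M-V/def2-TZVP//B3LYP-D3(BJ)/def2-SVP in the gas phase, came out 0.4 kcal/mol too large, which counts as a hit. From one member to the other, the barrier in electronic energy above the separated molecules at ωB97M-V/def2-TZVP//B3LYP-D3(BJ)/def2-SVP in the gas phase of the chloro member lies 2.1 kcal/mol above that of the methoxy member.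

Each transition state can now be read bond by bond. Charges are IAO charges and bond orders are Wiberg bond orders in the IAO basis, at B3LYP-D3(BJ)/def2-SVP. The question starts at the varied carbon, with the forming O7-C2 bond: O7-C2 at the transition state of the chloro member, 2.40 Å, is shorter than that bond at the transition state of the methoxy member, 2.65 Å. The other new bond joins the unsubstituted alkyne carbon to the dipole carbon, and here C6-C1 at the transition state of the methoxy member, 2.17 Å, is shorter than that bond at the transition state of the chloro member, 2.22 Å. The transition state is early in both members.

Charges on the same atoms come next. On the varied carbon, the charge on C2 at the transition state of the methoxy member, 0.19 e, is more positive than that at the transition state of the chloro member, -0.08 e. At the oxygen end of the forming bond, the charge on O7 at the transition state of the methoxy member, -0.39 e, is more negative than that at the transition state of the chloro member, -0.32 e. Along the alkyne, the charge on C1 at the transition state of the chloro member, -0.27 e, is more positive than that at the transition state of the methoxy member, -0.33 e. On the dipole carbon, the charge on C6 at the transition state of the methoxy member, 0.04 e, and that at the transition state of the chloro member, 0.03 e, are about the same.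

Where the step ends is a separate question: the reaction energy in electronic energy between the separate, relaxed molecules of the two sides at ωB97M-V/def2-TZVP//B3LYP-D3(BJ)/def2-SVP in the gas phase for the methoxy member, -94.6 kcal/mol, is lower than that for the chloro member, -88.7 kcal/mol. The same pair of barriers can be read at the level of the geometries: the barrier in electronic energy above the separated molecules at B3LYP-D3(BJ)/def2-SVP in the gas phase for the methoxy member, 7.8 kcal/mol, is lower than that for the chloro member, 11.2 kcal/mol.

And the O7-C2 distance at the transition state, how does it go with the barrier?

In this pair the lower barrier in electronic energy above the separated molecules at ωB97M-V/def2-TZVP//B3LYP-D3(BJ)/def2-SVP in the gas phase goes with the longer O7-C2 distance at the transition state.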